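One bond has to be made and one broken in `C/[CH:11]=[CH:2]/[CH2:8][O:10][c:1]1[cH:6][cH:12][c:13](CO)[cH:3][cH:9]1>>C[C@H:11]([CH:2]=[CH2:8])[C@H:6]1[C:1](=[O:10])[CH:9]=[CH:3][C:13](CO)=[CH:12]1`: C6-C11 forms and O10-C8 breaks. The reactant is an aryl ether. O10 links the ring carbon C1 to the methylene carbon C8, and C8 carries a chain that continues through the double bond C2-C11 to a methyl group on C11. The six-membered carbon ring has C6 as a neighbour of C1, and C13, opposite C1, bears the hydroxymethyl group, whose own bonds stay as drawn. This is the atom pattern of a Claisen rearrangement. The chain leaves oxygen at C8 and arrives at carbon through C11, so it ends up bound by its other end.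

The remaining bonds are rewritten to suit. C2-C11 drops to a single bond and C8-C2 rises to a double bond, which leaves a terminal vinyl group on C11. C1-O10 rises to a double bond, so the ether oxygen is now a ketone oxygen. In the carbon ring, C6-C1 and C6-C12 drop to single bonds, and C6 now holds its hydrogen, C11, C1 and C12. The product is a cyclohexadienone, with C12-C13 and C3-C9 as its two ring double bonds and C13-C3 as a single bond between them. Following the atoms from C6 through C1, O10, C8 and C2 to C11 gives a chain of six, whose two ends are the atoms of the new bond. At the saddle point, these six atoms form a ring with a chair shape, and the changes at C12, C13, C3 and C9 lie outside it.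

No structure was relaxed in a solvent: each number there rests on single points at the gas-phase geometries and is set against the gas phase; energies are electronic, at B3LYP-D3(BJ)/def2-SVP, the barrier counted from the minimum at the reactant end of the path; 0.5 kcal/mol or less counts as about the same. For this saddle point the calculation gives a barrier of 33.7 kcal/mol in the gas phase. The conductor-like model lowers the barrier by 2.2 kcal/mol in acetonitrile and lowers it by 1.1 kcal/mol in toluene. SMD lowers the barrier by 1.1 kcal/mol in acetonitrile and lowers it by 0.3 kcal/mol in toluene: the second counts as about the same as in the gas phase. The two continuum models part most for acetonitrile: SMD gives a barrier 1.1 kcal/mol higher than the conductor-like model. Charges are IAO charges. The labelled atoms are the six ring carbons C1, C6, C12, C13, C3 and C9, the oxygen O10 and the chain carbons C8, C2 and C11; at them C6-C11 forms, O10-C8 breaks, C1-O10, C8-C2, C12-C13 and C3-C9 rise to double bonds, and C6-C1, C6-C12, C2-C11 and C13-C3 drop to single bonds. Signs aside, the labelled atoms bear 0.23 e more charge at the transition state than at the reactant end of the path. In every 100 steps computed alike whose labelled atoms bear over 0.10 e more charge, signs aside, at the transition state, acetonitrile in the conductor-like model lowers the barrier in 64, raises it in 16 and leaves it about the same in 20: this step belongs to the 64 with the lower barrier; in SMD acetonitrile lowers this step's barrier.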